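`C1COC[C@@H](CC2(C[CH2:3][C@H:5]3[O:2][CH2:4][CH2:7][O:1][CH2:6]3)SCCCS2)O1`

A dithiane ring bears both of its side chains on the carbon between its sulfur atoms, and each chain ends in a dioxane ring, the first through one methylene group and the second through a pair of methylene groups, the outer of which is C3: `C1COC[C@@H](CC2(C[CH2:3][C@H:5]3[O:2][CH2:4][CH2:7][O:1][CH2:6]3)SCCCS2)O1`.

The origin of the geometries and energies is a neural network potential named OrbMol v2.

The discussion here concerns the labelled dioxane, whose ring runs C5-C6-O1-C7-C4-O2, with a bond from O2 back to C5.

What happens here is a 1,4-dioxane ring passing out of its chair.

In this ring, C5 is the only substituted atom: it bears C3, one hydrogen, and bonds to O2 and C6. The atoms C4, C7 and C6 are methylene groups, with C4-C7 forming the bridge between the oxygen atoms and C6 lying between C5 and O1. The chain through C3 leads away from the ring to the dithiane, and the second dioxane lies beyond it, outside the moving part.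

The drawing leaves several matters open. Does C3 stand axial or equatorial in the chair where the path begins, and must that chair be the lower of the two? Which shape does the ring reach, how far does its pucker go, and how high does the barrier lie?

C3 on C5 is axial in the starting chair. The path starts from this chair, which need not be the lower one. The ring starts as a chair and finishes as a twist-boat. In the chair the total pucker of the ring is 0.56 Å, at the transition state 0.57 Å, in the twist-boat 0.73 Å.

The potential was built to copy ωB97M-V in def2-TZVPD.

The energies that follow belong to these three points on the path.

Gas-phase electronic energy is meant, counted from the starting minimum, unless noted.

The step from the chair has a barrier of 9.5 kcal/mol in electronic energy.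

The barrier is that of one initial conformer.

The same saddle point gives 9.2 kcal/mol as the free energy of activation at 298 K (low modes treated after Grimme). The step ends 5.2 kcal/mol above its start in electronic energy, and the free energy of the step at 298 K comes to 4.4 kcal/mol. The twist-boat has 4.3 kcal/mol in electronic energy for the reverse step.

This is the first leg of a ring inversion; the way on to the other chair was not computed.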